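`C[C:5]1=[C:7](c2cccc(F)c2)[CH2:6]O[CH2:4]1`

How high is the barrier of this step, and how far does the number differ from one level of theory to the next?

Let's start with the drawing and take it slowly. The ring has five atoms: C4, C5, C7, C6 and one oxygen. C5 carries a methyl group, C7 carries a fluorophenyl group, and these two carbons share the ring's double bond. Next to them stand two ring carbons, C4 beside C5 and C6 beside C7, and the oxygen links those two to each other. Each of them carries two hydrogens and no other group.

Here is the reaction as drawn: `C[C:5]1=[C:7](c2cccc(F)c2)[CH2:6]O[CH2:4]1>>C[c:5]1[c:7](-c2cccc(F)c2)[cH:6]o[cH:4]1.[H][H]`

As drawn, from left to right, this step is a loss of dihydrogen from a five-membered ring (a 1,4-elimination across the ring).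

Look at the named hydrogens: H6 stands on C6 and H4 stands on C4. The bonds H6-C6 and C4-H4 break, and H6-H4 forms.

Now your question can be put precisely. How high does the saddle point stand above the reactant? What number does each of the other levels assign to the same structures? And how far apart do the two sides of the reaction lie?

You need to know where the structures come from. The saddle point and the minima on both sides were optimised at B3LYP-D3(BJ)/def2-SVP in the gas phase. Every other level is a single point on those geometries.

What follows is electronic energy at B3LYP-D3(BJ)/def2-SVP in the gas phase wherever nothing else is named, with each barrier counted from the reactant at its lowest located minimum.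

At the level of the geometries, the step has a barrier in electronic energy above the reactant at its lowest located minimum at B3LYP-D3(BJ)/def2-SVP in the gas phase that comes to 51.1 kcal/mol. Taking the other levels in turn, the first single point yields a barrier in electronic energy above the reactant at its lowest located minimum at B3LYP/def2-SVP//B3LYP-D3(BJ)/def2-SVP in the gas phase that comes to 52.4 kcal/mol. Next in line stands a barrier in electronic energy above the reactant at its lowest located minimum at B3LYP-D3(BJ)/def2-TZVP//B3LYP-D3(BJ)/def2-SVP in the gas phase that comes to 52.8 kcal/mol. The remaining single point brings a barrier in electronic energy above the reactant at its lowest located minimum at ωB97X-D/def2-SVP//B3LYP-D3(BJ)/def2-SVP in the gas phase that comes to 54.4 kcal/mol.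

Now the two ends of the reaction, in the same order of levels. The level of the geometries assigns a 14.3 kcal/mol reaction energy in electronic energy between the separate, relaxed molecules of the two sides at B3LYP-D3(BJ)/def2-SVP in the gas phase. The first single point yields a 12.6 kcal/mol reaction energy in electronic energy between the separate, relaxed molecules of the two sides at B3LYP/def2-SVP//B3LYP-D3(BJ)/def2-SVP in the gas phase. After it comes a 14.0 kcal/mol reaction energy in electronic energy between the separate, relaxed molecules of the two sides at B3LYP-D3(BJ)/def2-TZVP//B3LYP-D3(BJ)/def2-SVP in the gas phase. The series closes with a 16.8 kcal/mol reaction energy in electronic energy between the separate, relaxed molecules of the two sides at ωB97X-D/def2-SVP//B3LYP-D3(BJ)/def2-SVP in the gas phase.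

That leaves the direct answer to the second half of your question: what separates each barrier from the one at the level of the geometries? Begin with the dispersion term: at B3LYP-D3(BJ)/def2-SVP, in electronic energy, the D3(BJ) dispersion term lowers the barrier, counted from the reactant at its lowest located minimum, by 1.3 kcal/mol. Turning to the basis set, from B3LYP-D3(BJ)/def2-SVP to B3LYP-D3(BJ)/def2-TZVP//B3LYP-D3(BJ)/def2-SVP the barrier, counted from the reactant at its lowest located minimum, rises by 1.7 kcal/mol; both barriers are in electronic energy in the gas phase. For the change of functional at the same basis set, from B3LYP-D3(BJ)/def2-SVP to ωB97X-D/def2-SVP//B3LYP-D3(BJ)/def2-SVP the barrier, counted from the reactant at its lowest located minimum, rises by 3.3 kcal/mol; both barriers are in electronic energy in the gas phase.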